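`[CoH:3]<-1(<-[C-]#[O+])(<-[CH2:2]=[CH:4]1CN(C/C=C/c1ccccc1)Cc1c2c(cccc2)ccc1)(<-[C-]#[O+])<-[P:5](C)(C)c1ccccc1`

On both sides of this step we keep the amine arm with its naphthylmethyl and cinnamyl groups, and Co3 stays bonded to C2. We write the step on the board: `[CoH:3]<-1(<-[C-]#[O+])(<-[CH2:2]=[CH:4]1CN(C/C=C/c1ccccc1)Cc1c2c(cccc2)ccc1)(<-[C-]#[O+])<-[P:5](C)(C)c1ccccc1>>[Co:3](<-[C-]#[O+])(<-[P:5](c1ccccc1)(C)C)(<-[C-]#[O+])[CH2:2][CH2:4]CN(Cc1c2ccccc2ccc1)C/C=C/c1ccccc1`. Arrows mark ligand atoms that lend electrons to the metal, and neighbouring carbons with arrows are held side-on as one unit. The alkene is the unit made of C2 and C4, and the nitrogen of the arm hangs from C4 through a methylene group. In the starting complex Co3 carries dimethylphenylphosphine and two carbon monoxide ligands. What happens here is a hydride shift from cobalt to the inner carbon of a bound alkene. C4-H3 forms while Co3-H3 and Co3-C4 turn into an agostic contact. The alkene starts turned across the bond from Co3 to H3 and must line up on the way, and at the start P5 stands beside H3 on Co3, and at the end it still stands beside H3. At the end H3 and C4 are held by Co3 in an agostic contact that is not drawn. All three points were calculated with paired spins, as a singlet. The source of the coordinates and energies is OrbMol v2 (a neural network potential); OrbMol v2 approximates ωB97M-V/def2-TZVPD, and a small network taught at this level on similar steps corrected energies and geometries alike. Once this is on the board, we turn to the forecast.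

The forecaster was given the structures, the type of step, the method and a remark on the start, and no number. The forecaster read the start as a saturated, crowded cobalt hydride with a terminal alkene carrying only what it wrongly called a small alkyl arm (in fact a large amine arm joined through a methylene group), and it judged the insertion easy. It reasoned that the turn of the alkene into line with the cobalt-hydrogen bond, along with the phosphine bending away, would add a reorganisation cost on top of the hydrogen shift. It expected the long amine arm to sit far from the metal and add only slight dispersion effects. The forecaster pictured a tight cyclic saddle point, with the hydrogen travelling a short way and keeping much of its metal contact, the cobalt-hydrogen bond stretched only modestly and the new carbon-hydrogen bond still long. It reasoned that the end lost the alkene hold and the hydride bond but gained a carbon-hydrogen bond and a strong cobalt-alkyl bond, with an agostic contact recovering part of the loss. It therefore expected a step slightly downhill with a modest barrier.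

Now we follow H3 as it leaves the metal. Co3-H3 is 1.46 Å before the step, 1.50 Å at the saddle point and 1.73 Å after the step. Co3-C4 runs from 2.10 Å through 2.14 Å in the transition state to 2.23 Å. We look next at the carbon that takes the hydrogen. C4-H3 is 1.63 Å in the transition structure and 1.17 Å after the step. Then we check the carbon pair and the bond that survives on the metal. Before the step C4-C2 is 1.39 Å, at the saddle point 1.40 Å, after the step 1.50 Å. At the saddle point Co3-C2 is 2.06 Å, after the step 1.96 Å. We sketch the shape of the moving group at the top of the climb. At the saddle point the angle Co3-H3-C4 comes to 86°, and the angle C2-Co3-H3 is 87° at the transition state. We set the forecast beside these lengths. On Co3-H3 at the saddle point the forecaster said 1.53 Å, which is 0.03 Å too long, and for C4-H3 in the transition structure the guess stood at 1.72 Å, 0.09 Å too long.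

We come to the energies. Barriers are counted from the starting form, as gas-phase electronic energy. We read a barrier of 6.9 kcal/mol. One initial conformer underlies the barrier. The forecast of 12.0 kcal/mol for the barrier turned out 5.1 kcal/mol too high. The end lies 1.5 kcal/mol below the start, which leaves 8.4 kcal/mol for the reverse step. The guess for the end minus the start, -3.0 kcal/mol, proved 1.5 kcal/mol too low. Last, we add our footnotes at the foot of the board. Zero-point energy is missing from the electronic energies, while a hydrogen moves in this step. One arrangement of the ligands was computed. No other reactive group of the molecule was tried. The remaining steps of the cycle were not calculated. Which carbon ends on cobalt was set by the drawing and not found by the calculation.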